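The step `CC(=O)[C:6]([CH:7]=[CH2:9])=[CH2:1].C[N:5]=[O:2]>>CC(=O)[C:6]1=[CH:7][CH2:9][N:5](C)[O:2][CH2:1]1` has to make C9-N5 and C1-O2. As drawn, from left to right, this step is a hetero-Diels-Alder reaction of a diene with a heterodienophile.

Which molecules stand on the left? One is a diene whose carbon chain runs C1, C6, C7, C9, with double bonds at C6-C1 and C9-C7. The other is nitrosomethane, whose N5 and O2 share a double bond.

What sits at the reacting atoms? C1 and C9 are the methylene ends of the diene, each with two hydrogens. C6 carries an acetyl group and C7 one hydrogen. N5 carries the methyl group, and O2 has no further substituent.

Which bonds are new, and which are gone? C9-N5 joins the diene end C9 to nitrogen, and C1-O2 joins the diene end C1 to oxygen. No pair of bonded atoms comes apart. C6-C1 drops to a single bond, C9-C7 drops to a single bond, and N5-O2 drops to a single bond. C7-C6 rises to a double bond.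

What stands on the right? The product is one molecule, a six-membered ring with nitrogen and oxygen side by side in it. The acetyl group stands on the ring's alkene carbon C6, next to C1, and N5 is bound to the methyl group, C9 and O2.

Both levels are run on one set of geometries, from B3LYP-D3(BJ)/def2-SVP; the comparison is of electronic energies in the gas phase; a reaction energy is the difference between the separate, relaxed molecules of the two sides. The reaction energy of this step is -37.1 kcal/mol at B3LYP/def2-SVP, -41.6 kcal/mol at B3LYP-D3(BJ)/def2-SVP; that is a shift of -4.5 kcal/mol. Over 648 counted steps of this class, the shift has a median of -6.7 kcal/mol, eight of ten from -8.3 kcal/mol to -5.1 kcal/mol; this step, one of those counted, lies over that span. Given a further step of the class, the class's rule gives its reaction energy at B3LYP-D3(BJ)/def2-SVP as the one at B3LYP/def2-SVP less 6.7 kcal/mol; the margin is 1.6 kcal/mol (how far the span above reaches from its median); such a margin covers the move from one level to the other and says nothing of the error left at the second. On this step: -37.1 kcal/mol less 6.7 kcal/mol gives -43.8 kcal/mol, where B3LYP-D3(BJ)/def2-SVP gives -41.6 kcal/mol, 2.2 kcal/mol away, outside the margin.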